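I start with the drawing: `C/[N:6]=[CH:7]/[C:5](F)=[CH:9]\[O:2][C:1](C)=O>>C[N:6](/[CH:7]=[C:5](/F)[CH:9]=[O:2])[C:1](C)=O`. On the left, N6 carries a methyl group and a double bond to C7. C7 joins C5, and C5 carries the fluorine. C5 is double-bonded to C9, and C9 carries O2. O2 bears C1, the carbon of an acetyl group, with its methyl group and its carbonyl oxygen. So C1 sits on oxygen at one end of the chain, and N6 stands at the other end. The step drawn here, read from left to right, is a 1,5-shift of an acyl group from oxygen to nitrogen.

I read off the bond changes. N6-C1 forms. O2-C1 breaks. C7-C5 rises to a double bond, and C9-O2 rises to a double bond. N6-C7 drops to a single bond, and C5-C9 drops to a single bond.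

Two questions are open. From which starting point do I count the climb? How far does the number move when the method changes on the same geometries?

I fix my ground now: the level is ωB97M-V/def2-TZVP//B3LYP-D3(BJ)/def2-SVP in the gas phase and the energies are given in electronic energy, unless something else is named; a barrier is counted from the reactant at its lowest located minimum. For this saddle point the calculation yields a barrier of 16.9 kcal/mol in electronic energy above the reactant at its lowest located minimum at ωB97M-V/def2-TZVP//B3LYP-D3(BJ)/def2-SVP in the gas phase.

Now the starting point. This is one molecule, so I have no two partners to separate. The path's reactant end is a second place to count from. From there, the same saddle point carries a barrier of 14.9 kcal/mol in electronic energy above the minimum at the reactant end of the path at ωB97M-V/def2-TZVP//B3LYP-D3(BJ)/def2-SVP in the gas phase.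

Next comes the method. I keep the geometries and change only the energy calculation. The barrier in electronic energy above the reactant at its lowest located minimum in the gas phase, always with the saddle point and the minima on both sides as optimised at B3LYP-D3(BJ)/def2-SVP, comes to 14.0 kcal/mol at B3LYP-D3(BJ)/def2-SVP, 14.8 kcal/mol at PBE0-D3(BJ)/def2-TZVP, 15.2 kcal/mol at ωB97X-D/def2-SVP and 16.9 kcal/mol at ωB97M-V/def2-TZVP. I take the shifts one at a time. Set against B3LYP-D3(BJ)/def2-SVP, PBE0-D3(BJ)/def2-TZVP//B3LYP-D3(BJ)/def2-SVP moves the barrier, counted from the reactant at its lowest located minimum, by 0.8 kcal/mol, which counts as about the same, both in electronic energy in the gas phase. For the other comparison, set against B3LYP-D3(BJ)/def2-SVP, ωB97X-D/def2-SVP//B3LYP-D3(BJ)/def2-SVP raises the barrier, counted from the reactant at its lowest located minimum, by 1.2 kcal/mol, both in electronic energy in the gas phase.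

Where does the step lead? The step shows a reaction energy of -6.5 kcal/mol in electronic energy between the minima at the two ends of the path at B3LYP-D3(BJ)/def2-SVP in the gas phase. It carries a reaction energy of -4.6 kcal/mol in electronic energy between the minima at the two ends of the path at ωB97M-V/def2-TZVP//B3LYP-D3(BJ)/def2-SVP in the gas phase.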